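The bonds to make and break in `C[C:4](C)=[C:7]=O.C[C:2]#[C:8]C#N>>C[C:4]1(C)[C:7](=O)[C:2](C)=[C:8]1C#N`: C4-C8 and C7-C2 form, and no drawn bond breaks outright. As drawn, from left to right, this step is a [2+2] cycloaddition of a ketene with an alkyne to a cyclobutenone. The ketene is `C[C:4](C)=[C:7]=O`: C4 carries two methyl groups and a double bond to C7, and C7 carries a double bond to oxygen as well. The alkyne is `C[C:2]#[C:8]C#N`: C2 and C8 are the two carbons of the triple bond, C2 has a methyl group, and C8 has the cyano group. None of these four reacting carbons bears a hydrogen. C4-C7 drops to a single bond. C2-C8 is a triple bond in the alkyne and a double bond in the product `C[C:2]1=[C:8](C#N)[C:4](C)(C)[C:7]1=O`, a four-membered ring of C4, C7, C2 and C8. The new bond C4-C8 links the carbon with two methyl groups to the carbon with the cyano group, and the new bond C7-C2 links the carbonyl carbon to the carbon with the methyl group. Every structure stays as optimised in the gas phase; a solvent model changes the energy alone; barriers are told in electronic energy, at B3LYP-D3(BJ)/def2-SVP; the zero of every barrier is the separated molecules. From the gas phase to a conductor-like polarizable continuum model of toluene this step's barrier goes from 21.3 kcal/mol to 21.5 kcal/mol, and the shift is +0.2 kcal/mol. Taking the 102 counted steps of the class together, a median shift of -0.9 kcal/mol is found, and a span of -1.5 kcal/mol to -0.2 kcal/mol for eight of ten; this step, itself counted, lies above that span. If a further step of this class is in question, the barrier in the gas phase less 0.9 kcal/mol serves as the estimate of the one in the conductor-like model of toluene; the margin on that is 0.7 kcal/mol, the farthest that the span runs from its median; the margin speaks of the shift alone and leaves open whether the continuum model is right; more than half of the median shift is margin here (0.7 kcal/mol of 0.9 kcal/mol): the direction carries to a further step, the size much less so. This step's barrier by the rule is 21.3 kcal/mol less 0.9 kcal/mol, which is 20.4 kcal/mol; the barrier computed in the conductor-like model of toluene is 21.5 kcal/mol, a distance of 1.1 kcal/mol, outside the margin; with nothing taken off the gap would be 0.2 kcal/mol: on this step the rule does worse than leaving the barrier as it is. This step's gas-phase barrier is better taken from ωB97M-V/def2-TZVP, which on the same geometries gives 30.0 kcal/mol.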